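`c1ccc([N-:5][N+:9]#[CH:7])cc1.c1coc([C:3]#[N:2])n1`

Note to self, start with what sits on the reacting atoms: a phenyl group on N5, one hydrogen on C7, and on C3 an oxazole ring, attached through the ring carbon that lies between its oxygen and its nitrogen: `c1ccc([N-:5][N+:9]#[CH:7])cc1.c1coc([C:3]#[N:2])n1>>c1ccc(-[n:5]2[n:9][cH:7][n:2][c:3]2-c2ncco2)cc1`.

The step drawn here, read from left to right, is a 1,3-dipolar cycloaddition of a nitrile imine to a cyano group.

The nitrile imine, `[CH:7]#[N+:9][N-:5]c1ccccc1`, is a chain of three atoms. N5 carries the formal negative charge, N9 in the middle carries the formal positive charge, and C7 at the far end is triply bonded to N9. The partner, `[N:2]#[C:3]c1ncco1`, brings its cyano group: C3 triply bonded to N2, with N2 as the end atom of the molecule.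

Two bonds form. C7-N2 joins the carbon end of the chain to the cyano nitrogen, and N5-C3 joins the nitrogen end of the chain to the cyano carbon. These close a five-membered triazole ring in `c1ccc(-[n:5]2[n:9][cH:7][n:2][c:3]2-c2ncco2)cc1`, with three ring atoms from the nitrile imine and two from the cyano group. C7-N9 and N2-C3 are drawn triple on the left and as ring bonds on the right. The drawn product carries no formal charge on N5 or N9. Counting neighbours: C3, N5 and C7 each have two on the left and three on the right, and N2 has one on the left and two on the right. In the product, the atom with the phenyl group and the atom with the oxazole ring are direct neighbours.

All barriers rest on electronic energies from B3LYP-D3(BJ)/def2-SVP; every structure stays as optimised in the gas phase; a solvent model changes the energy alone; every barrier is taken from the separated molecules. For this step the calculation gives a barrier of 3.8 kcal/mol in the gas phase and of 6.3 kcal/mol in a conductor-like polarizable continuum model of acetonitrile: a change of +2.5 kcal/mol. With 48 steps of this class counted, this change of medium moves the barrier by +3.7 kcal/mol in the median; +2.2 kcal/mol to +4.7 kcal/mol covers eight of ten steps; this step is one of the counted; it lies within that span. Should a further step of the class come up, the barrier in the conductor-like model of acetonitrile is estimated as the one in the gas phase plus 3.7 kcal/mol; that estimate has a margin of 1.5 kcal/mol, the span's greatest distance from the median; no error of a continuum model is in that margin, only the spread of the shift. This step's barrier by the rule is 3.8 kcal/mol plus 3.7 kcal/mol, which is 7.5 kcal/mol, beside 6.3 kcal/mol computed in the conductor-like model of acetonitrile, and that leaves 1.2 kcal/mol, inside the margin; with nothing added the gap would be 2.5 kcal/mol.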